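On seeing the structures, the forecaster thought that the two partners were not set up to react with each other. The reactants are `CC(=O)O` and `CC1CO1`, and the single product is `C=COCC(C)(O)O`; with labels on the reacting atoms the step reads `C[C:2](O)=[O:5].O1[CH2:6][CH:9]1[CH3:1]>>C[C:2](O)([OH:5])[CH2:6]O[CH:9]=[CH2:1]`.

What the drawn structures demand can be said plainly. C6 is the methylene carbon of the three-membered ring, C9 is the ring carbon that bears the methyl group, and C1 is the carbon of that methyl group, with H1 as one of its hydrogens. C2 is the carbonyl carbon of the acid and O5 its carbonyl oxygen. Between reactants and product, C6-C2 forms. H1-O5 forms as well. The ring bond C9-C6 breaks, and C1-H1 breaks. C9-C1 rises to a double bond, and C2-O5 drops to a single bond. The six reacting atoms C2, O5, H1, C1, C9 and C6 make up a ring at the transition state. In the product the former ring oxygen joins C6 to a vinyl group, and C2 carries two hydroxyl groups.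

The forecaster reasoned that C2 and C6 are both electrophilic sites, so that a new bond between them should be hard to make. It reasoned that the carbon-carbon bond of the small ring is strong, and that its cleavage would get no real help from a carbonyl carbon that offers no lone pair. The hydrogen shift was expected to be costly too, since the forecaster judged the methyl hydrogen not to be acidic. The forecaster saw no stabilising conjugation for the transition state. From all this it expected a very high barrier. The forecaster argued that the driving force would become available only once the ring bond was well broken, so it expected a late transition state. In that late picture the forecaster expected C6-C2 to be substantially formed and H1 to stand closer to O5 than to C1.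

The geometry comes next. The calculation gives, for the four bonds that form or break, C6-C2 at 2.01 Å and H1-O5 at 1.29 Å and C9-C6 at 1.89 Å and C1-H1 at 1.32 Å at the transition state. For what follows on bonding, the bond orders are of Wiberg's kind, in the IAO basis and the charges are IAO charges, at B3LYP-D3(BJ)/def2-SVP on the data set's geometries. The calculation gives C6-C2 with a bond order of 0.50 at the transition state and H1-O5 with a bond order of 0.38. The two breaking bonds appear as C9-C6 with a bond order of 0.39 and C1-H1 with a bond order of 0.48. The two bonds whose order changes within the six-membered ring appear as C9-C1 with a bond order of 1.34 and C2-O5 with a bond order of 1.33. On the hydrogen between its two partners: C1-H1 and H1-O5 are about equally far along at the transition state. Over the whole set, on average the four forming and breaking bonds stand at 52% of their change in bond order at the transition state, and the calculation gives a synchronicity of 0.94 at the transition state.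

Now the energies, with their convention: barriers are counted from the separate reactants, each as the data set optimised it on its own; unless something else is named they are given in electronic energy, in the gas phase, at B3LYP-D3/TZVP. The RGD1 data set gives the energies, at B3LYP-D3/TZVP; ours, on the set's geometries, are the bond orders and charges, at B3LYP-D3(BJ)/def2-SVP; the set assigned the saddle point to this reaction with a trained classifier, and it reports no path followed from it at a DFT level. The calculation gives a barrier in electronic energy at B3LYP-D3/TZVP in the gas phase (above the separate reactants, each as the data set optimised it on its own) that comes to 62.9 kcal/mol. Between the two sides it gives a -7.7 kcal/mol reaction energy in electronic energy at B3LYP-D3/TZVP in the gas phase (between the molecules of the two sides, each as the data set optimised it on its own). For the way back it gives a reverse barrier in electronic energy at B3LYP-D3/TZVP in the gas phase (above the product as the data set optimised it on its own) that comes to 70.6 kcal/mol.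

The verdicts can then be taken item by item. On the height of the barrier: the blind forecast of 72.0 kcal/mol for the barrier in electronic energy at B3LYP-D3/TZVP in the gas phase (above the separate reactants, each as the data set optimised it on its own) was 9.1 kcal/mol too high. On where the saddle point lies between the two sides: the blind forecast that the transition state would be late does not hold: the saddle point is central. On the new carbon-carbon bond: the blind forecast of 2.10 Å for C6-C2 at the transition state was 0.09 Å too long, which counts as a hit. On the new bond from oxygen to hydrogen: the forecast of 1.30 Å for H1-O5 was 0.01 Å too long, which counts as a hit. A second calculation, at the more reliable ωB97M-V/def2-TZVP//B3LYP-D3(BJ)/def2-SVP and with each molecule at its lowest located minimum, gives this step a forward barrier of 71.8 kcal/mol.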